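`[H]/N=[C:6](\[O:3]C)[CH2:7]/[C:5](C)=N\[H]`

Look at the ring of four reacting atoms at the saddle point, C5, O3, C6 and C7, and keep it beside the reaction as drawn: `[H]/N=[C:6](\[O:3]C)[CH2:7]/[C:5](C)=N\[H]>>N=[C:6]=[CH2:7].[H]/N=[C:5](/C)[O:3]C`. What do you see on the left? A methylene carbon, C7, links two other carbons. C6 carries the methoxy oxygen O3 and a doubly bonded nitrogen, and C5 carries a methyl group and a doubly bonded nitrogen of its own. And on the right? Two molecules. In one, C6 and C7 are joined by a double bond, and C6 keeps its nitrogen. In the other, C5 keeps its methyl group and its nitrogen, and it now bears O3. So you can read the changes off the drawing: C5-O3 forms, C7-C5 breaks, C6-O3 breaks, and C7-C6 rises to a double bond. The methoxy group passes from one carbon to the other, and the chain splits in two.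

How high is the barrier of this step, and how far does that number depend on the level you ask? Keep both questions open until the numbers arrive. The saddle point and the minima on both sides were optimised at B3LYP-D3(BJ)/def2-SVP, and every other level here is a single point on those optimised structures. The level is B3LYP-D3(BJ)/def2-SVP in the gas phase and the energies are given in electronic energy, unless something else is named; a barrier is counted from the minimum at the reactant end of the path.

Start with the geometry's own level. The calculation finds an 81.9 kcal/mol barrier in electronic energy above the minimum at the reactant end of the path at B3LYP-D3(BJ)/def2-SVP in the gas phase. The step as a whole carries a reaction energy in electronic energy between the minima at the two ends of the path at B3LYP-D3(BJ)/def2-SVP in the gas phase that comes to 22.9 kcal/mol.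

What comes out of B3LYP/def2-SVP? Here you read an 81.8 kcal/mol barrier in electronic energy above the minimum at the reactant end of the path at B3LYP/def2-SVP//B3LYP-D3(BJ)/def2-SVP in the gas phase. For the step as a whole there is a reaction energy in electronic energy between the minima at the two ends of the path at B3LYP/def2-SVP//B3LYP-D3(BJ)/def2-SVP in the gas phase that comes to 20.5 kcal/mol. Going from B3LYP-D3(BJ)/def2-SVP to B3LYP/def2-SVP//B3LYP-D3(BJ)/def2-SVP, in electronic energy in the gas phase, moves the barrier, counted from the minimum at the reactant end of the path, by 0.1 kcal/mol, which counts as about the same.

Now, what about M06-2X/def2-TZVP? This single point yields an 86.2 kcal/mol barrier in electronic energy above the minimum at the reactant end of the path at M06-2X/def2-TZVP//B3LYP-D3(BJ)/def2-SVP in the gas phase. Beside it stands a reaction energy in electronic energy between the minima at the two ends of the path at M06-2X/def2-TZVP//B3LYP-D3(BJ)/def2-SVP in the gas phase that comes to 22.6 kcal/mol. Going from B3LYP-D3(BJ)/def2-SVP to M06-2X/def2-TZVP//B3LYP-D3(BJ)/def2-SVP, in electronic energy in the gas phase, raises the barrier, counted from the minimum at the reactant end of the path, by 4.3 kcal/mol.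

And ωB97M-V/def2-TZVP, the last one on your list? You get an 85.3 kcal/mol barrier in electronic energy above the minimum at the reactant end of the path at ωB97M-V/def2-TZVP//B3LYP-D3(BJ)/def2-SVP in the gas phase. The two ends of the step are separated by a reaction energy in electronic energy between the minima at the two ends of the path at ωB97M-V/def2-TZVP//B3LYP-D3(BJ)/def2-SVP in the gas phase that comes to 23.5 kcal/mol. Going from B3LYP-D3(BJ)/def2-SVP to ωB97M-V/def2-TZVP//B3LYP-D3(BJ)/def2-SVP, in electronic energy in the gas phase, raises the barrier, counted from the minimum at the reactant end of the path, by 3.5 kcal/mol.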